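Next to the reacting atoms of `C=CC[N+:3](=[CH2:9])[O-:4].c1csc([C:8]#[CH:6])c1>>C=CC[N:3]1[CH2:9][CH:6]=[C:8](c2cccs2)[O:4]1` sit two groups: an allyl group on N3 and a thienyl group on C8. The step drawn here, read from left to right, is a 1,3-dipolar cycloaddition of a nitrone to an alkyne. The nitrogen-containing reactant is a nitrone: N3 carries a formal positive charge, O4 carries a formal negative charge, and C9 is a methylene end joined to N3 by a double bond. N3 has three neighbours: C9, O4 and the methylene carbon of the allyl group. That methylene carbon separates N3 from the carbon-carbon double bond of the allyl group, and this double bond stands unchanged in the product. The other reactant is a terminal alkyne, with a triple bond between C6 and C8. C6 bears one hydrogen. C8 bears the thienyl group, attached through the ring carbon next to sulfur. The three nitrone atoms C9, N3 and O4 connect with the two alkyne carbons in one orientation: C9 joins the hydrogen-bearing C6, and O4 joins C8, the carbon that holds the thienyl group. Two bonds form, C9-C6 and O4-C8. C9-N3 drops to a single bond, and C6-C8 drops to a double bond. N3-O4 is drawn as a single bond on both sides of the arrow. The product has a new ring running through N3, C9, C6, C8 and O4, and it carries no formal charges. Its nitrogen N3 keeps the allyl group, C9 is a methylene carbon bound to C6, and C8 now bears O4 and the thienyl group. Both barriers count from the separated molecules, at B3LYP-D3(BJ)/def2-SVP in the gas phase, with geometries and harmonic frequencies of that level; in this class two molecules meet at the saddle point. Added here is the change in zero-point energy, the energy that a molecule's vibrations keep even at absolute zero. In electronic energy 6.6 kcal/mol, with zero-point energy 7.5 kcal/mol: this reaction's correction comes to +0.9 kcal/mol. Over 203 counted reactions of the class: a median of +1.1 kcal/mol, +0.8 kcal/mol to +1.4 kcal/mol for four in five. A margin of 0.3 kcal/mol around the electronic barrier plus 1.1 kcal/mol took in at least four in five of these reactions: keep it for a further reaction. This reaction's own sum, 7.7 kcal/mol, misses the computed 7.5 kcal/mol by 0.2 kcal/mol: inside the margin.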